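Look at the alkyne in `[N-:5]=[N+:1]=[O:3].CC(=O)[C:4]#[C:6]C(C)(C)C>>CC(=O)[c:4]1[n:5][n:1][o:3][c:6]1C(C)(C)C`: an acetyl group sits on C4, and a tert-butyl group sits on C6.

As drawn, from left to right, this step is a 1,3-dipolar cycloaddition of nitrous oxide to an alkyne.

What do you have on the left? The first molecule, `[N-:5]=[N+:1]=[O:3]`, is a chain of three atoms with N1 in the middle. As drawn, N5 bears the formal negative charge, N1 bears the formal positive one, and O3 bears none. Neither N5 nor O3 carries a further group. The second molecule, `CC(=O)[C:4]#[C:6]C(C)(C)C`, is a ketone whose carbonyl carbon is bonded to C4, one of the two carbons of the triple bond.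

And on the right? There is one molecule, `CC(=O)[c:4]1[n:5][n:1][o:3][c:6]1C(C)(C)C`, with no formal charge anywhere. It holds a ring of five atoms: two carbons, two nitrogens and one oxygen.

Which bonds are new? Two bonds form: O3-C6 joins the oxygen to the carbon bearing the tert-butyl group, and N5-C4 joins the terminal nitrogen to the carbon bearing the acetyl group.

What is gone? The triple bond of the alkyne is gone, and C6-C4 is a ring bond on the right. The two double bonds drawn in the chain are gone as well, and O3-N1 and N1-N5 are ring bonds there.

The two levels differ in how the energy is computed, not in the structures: the geometries are those of B3LYP-D3(BJ)/def2-SVP; a reaction energy is the difference between the separate, relaxed molecules of the two sides; electronic energies in the gas phase are used throughout.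

At B3LYP-D3(BJ)/def2-SVP this step's reaction energy is -50.4 kcal/mol; at B3LYP-D3(BJ)/def2-TZVP it is -42.5 kcal/mol; the shift is +7.9 kcal/mol.

Within the class, over 56 counted steps, the median shift is +5.8 kcal/mol and eight of ten fall between +5.3 kcal/mol and +6.7 kcal/mol; this step is among those counted and lies over that span.

For a further step in this class, its reaction energy at B3LYP-D3(BJ)/def2-SVP plus 5.8 kcal/mol stands for the one at B3LYP-D3(BJ)/def2-TZVP, with a margin of 0.9 kcal/mol, as far as that span reaches from the median; the margin is on the shift between the two levels alone, not on how accurate either level is.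

On this step: -50.4 kcal/mol plus 5.8 kcal/mol gives -44.6 kcal/mol, where B3LYP-D3(BJ)/def2-TZVP gives -42.5 kcal/mol; the difference, 2.1 kcal/mol, is outside the margin.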